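On seeing `C[CH2:8][O:2][C@@H:9](C)[O:6]N` set beside `C[CH:9]=[O:2]` and `C[CH2:8][O:6]N`, the forecaster thought of an alkyl group handed from one oxygen to another within a single molecule. The drawn structures say what must happen. The ethyl carbon C8 is bonded to O2, and O2 is bonded to C9, which also carries a methyl group and O6; O6 in turn bears the amino group. In the products C8 sits on O6, and C9 and O2 are left as the carbonyl group of the aldehyde. Written with labels, the step is `C[CH2:8][O:2][C@@H:9](C)[O:6]N>>C[CH:9]=[O:2].C[CH2:8][O:6]N`. C8-O6 forms, C8-O2 breaks, C9-O6 breaks, and C9-O2 rises to a double bond. The reacting atoms form a ring of four atoms at the transition state.

How hard should such a transfer be? The forecaster reasoned that C8 would have to be partly bonded to both oxygens at once from the front side, where a good backside alignment should be out of reach. It argued that a saturated alkyl carbon should migrate poorly, since it would have no pi system to spread the partial bonds over. The forecaster expected some relief from the oxygen on nitrogen as a leaving group, and it mistakenly thought that the nitrogen lone pair could steady the charge developing on O6; on a leaving oxygen that charge would be negative, and a neighbouring lone pair would repel it. The methyl group on C9 was expected to help the emerging carbonyl group as well. The forecaster concluded that these helps would take only a small amount off the cost.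

Where would C8 stand at the saddle point? The forecaster pictured it roughly midway between the two oxygens. It expected the breaking bond to O2 to be stretched, and it guessed that the forming bond to O6 would be slightly the longer of the two, since that bond would be closing from a poor direction.

How far along the path would the saddle point lie? The forecaster reasoned that making and breaking at C8 should balance and that the carbonyl group would be only partly developed. It therefore expected a transition state in the middle of the path.

Now the calculation, beginning with the geometry around C8. In the reactant the optimised structure has a C8-O2 distance of 1.43 Å at the reactant end of the path. At the saddle point the forming bond shows a C8-O6 distance of 2.06 Å at the transition state. The forecast of 2.12 Å for C8-O6 came out 0.06 Å too long, which counts as a hit.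

The bond that C8 gives up comes next. The saddle point has a C8-O2 distance of 2.18 Å. On this length, the forecast of 2.05 Å for C8-O2 came out 0.13 Å too short, which counts as a hit. The guess that the forming bond would be the longer of the two did not hold, however: C8-O6 is the shorter.

The third bond of the ring, C9-O6, starts from a C9-O6 distance of 1.43 Å at the reactant end of the path and stands at a C9-O6 distance of 1.57 Å at the transition state. The motion across the saddle point belongs to a single imaginary frequency of 548i cm-1, and within it C8-O2 makes up 50% of the stretching of the three forming and breaking bonds in the imaginary mode.

How far has each bond changed? A convention is needed here: by bond order is meant the Wiberg bond order in the IAO basis, by charge the IAO charge, at B3LYP-D3(BJ)/def2-SVP. For the bond being made, C8-O6 has covered 38% of the way to its product bond order at the transition state. For the two being given up, C8-O2 has covered 63% of the way to its product bond order, and C9-O6 has covered 25% of the way to its product bond order. The bond within the carbonyl group to be appears as C9-O2 with a bond order of 1.29. Over the set, on average the three forming and breaking bonds stand at 42% of their change in bond order. As to the place of the saddle point on the path, the blind forecast that the transition state would be central holds: this is a central transition state.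

What remains is the height. For the energies, the level is ωB97M-V/def2-TZVP//B3LYP-D3(BJ)/def2-SVP in the gas phase and the energies are given in electronic energy, unless something else is named; a barrier is counted from the minimum at the reactant end of the path. The two ends of the path are separated by a reaction energy of 4.2 kcal/mol in electronic energy between the minima at the two ends of the path at ωB97M-V/def2-TZVP//B3LYP-D3(BJ)/def2-SVP in the gas phase. Between them the calculation finds a barrier of 69.4 kcal/mol in electronic energy above the minimum at the reactant end of the path at ωB97M-V/def2-TZVP//B3LYP-D3(BJ)/def2-SVP in the gas phase. The blind forecast of 56.0 kcal/mol for the barrier in electronic energy above the minimum at the reactant end of the path at ωB97M-V/def2-TZVP//B3LYP-D3(BJ)/def2-SVP in the gas phase came out 13.4 kcal/mol too low.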